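As drawn in `Fc1cc(F)cc([N+:4]([BH3-:6])=[CH2:2])c1>>Fc1cc(F)cc([N:4]([BH2:6])[CH3:2])c1`, N4 carries three groups: the boron atom B6, the methylene carbon C2 through a double bond, and an aryl ring. That ring is a phenyl ring with fluorine atoms at both positions meta to N4, and hydrogen on each of its other free ring carbons. C2 bears two hydrogens and no carbon substituent. B6 bears three hydrogens, one of them named H6, and likewise no carbon substituent. The reactant is a borane bound at the nitrogen of the imine that formaldehyde makes with a difluoroaniline, with a formal positive charge on N4 and a formal negative charge on B6. The reaction moves one hydrogen within this molecule: the B6-H6 bond breaks and the H6-C2 bond forms, which carries H6 from boron to carbon, and in the same step C2-N4 drops to a single bond. The product is an aminoborane in which C2 is a methyl group on N4 and B6 bears two hydrogens, and the two formal charges are gone.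

A card (the numbers of one class's reactions, counted together) of this reaction's class rests on 37 reactions that we have computed ourselves; each is, as drawn, a hydride shift from boron to carbon in the Lewis adduct of a borane and an imine; these reactions all start from the adduct of borane or dimethylborane and an imine of formaldehyde, and have their barrier counted from that adduct, not from the free reactants. The setting: electronic energy, ωB97M-V/def2-TZVP//B3LYP-D3(BJ)/def2-SVP, the gas phase; a barrier is measured from the minimum at the reactant end of the path. The card's barriers have a median of 25.5 kcal/mol; eight of ten lie between 22.3 kcal/mol and 27.5 kcal/mol. Tried on its own members, each left out in turn, the median of the others misses the calculated barrier by 1.9 kcal/mol on the mean; 68% of these estimates lie within two kcal/mol. Left out in its turn, this reaction is given 25.4 kcal/mol. For this reaction the calculation gives a barrier of 25.8 kcal/mol. Against the card's middle eight tenths this barrier lies inside the span. The estimate is 0.4 kcal/mol too low; this miss is smaller than the card's mean error, 1.9 kcal/mol. At the saddle point, eight of ten of the card's reactions show H6-C2 at 1.89 Å to 2.07 Å; estimate 1.95 Å, calculation 2.00 Å; eight of ten of the card's reactions show B6-H6 at 1.25 Å to 1.27 Å; estimate 1.26 Å, calculation 1.26 Å.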